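What can be read off the drawings before any number is asked for? Partner A is `C[N-:3][N+:6]#[C:7]C(F)(F)F`, which bears N3, N6 and C7, and partner B is `[CH:4]#[C:2]OCC`, which bears C2 and C4. In partner A the carbon end C7 bears a trifluoromethyl group and the nitrogen end N3 bears a methyl group and a formal negative charge, with the formally positive N6 between them. In partner B an ethoxy group sits on C2, and C4 bears only a hydrogen. Two new bonds are needed: C7-C4 forms and N3-C2 forms, so a five-membered ring closes, as drawn in `CCOc1cc(C(F)(F)F)nn1C`.

Which contact should count for more? The forecaster reasoned that the trifluoromethyl group pulls density out of partner A and makes C7 an electrophilic end. It reasoned that the ethoxy oxygen pushes density through the triple bond toward C4. The forecaster concluded that C7-C4 would be further along than N3-C2 at the saddle point, and it thought the ethoxy group would add cost at C2, so that this contact should stay long. The barrier was expected to be low, since the forecaster judged the two partners a good electronic pairing, with some cost expected from bending both and from counting upward from the complex.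

What has to be known now is the geometry. The optimised saddle point has C7-C4 at 2.17 Å and N3-C2 at 3.19 Å at the transition state. On the carbon-carbon contact, the forecast of 2.15 Å for C7-C4 was 0.02 Å too short, which counts as a hit. The forecast of 2.65 Å for N3-C2 was 0.54 Å too short.

Do distances alone tell how far a bond has come? A second yardstick is needed: by bond order is meant the Wiberg bond order in the IAO basis, by charge the IAO charge, at B3LYP-D3(BJ)/def2-SVP. By it, the bond order of N3-C2 at the transition state, 0.07, is smaller than that of C7-C4, 0.27. As to which bond is further on, the blind forecast that C7-C4 would be further along than N3-C2 at the transition state has the numbers leaning in its favour: they put C7-C4 ahead, though not by enough on every measure for a firm call. The sequence over the whole path is a separate question: along the path C7-C4 changes before N3-C2, and the path has a single stage.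

Which partner gives electrons? In the calculation partner B has given up 0.14 e of charge at the transition state.

How high is the climb? A convention comes before any energy: energies are given in electronic energy at ωB97M-V/def2-TZVP//B3LYP-D3(BJ)/def2-SVP in the gas phase, unless something else is named, and a barrier is counted from the complex of the two partners. What does bending each partner into shape cost? Here the electronic distortion energy of partner A at B3LYP-D3(BJ)/def2-SVP in the gas phase, 8.7 kcal/mol, is larger than that of partner B, 4.2 kcal/mol. The climb itself comes out as a barrier in electronic energy above the complex of the two partners at ωB97M-V/def2-TZVP//B3LYP-D3(BJ)/def2-SVP in the gas phase that comes to 11.2 kcal/mol. Where does the step end? The ring lies at a reaction energy of -122.2 kcal/mol in electronic energy between the minima at the two ends of the path at ωB97M-V/def2-TZVP//B3LYP-D3(BJ)/def2-SVP in the gas phase. For the height, the blind forecast of 10.0 kcal/mol for the barrier in electronic energy above the complex of the two partners at ωB97M-V/def2-TZVP//B3LYP-D3(BJ)/def2-SVP in the gas phase was 1.2 kcal/mol too low, which counts as a hit.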